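`c1coc(-[c:2]2nc[cH:5][n:1][n:3]2)c1.COB(OC)[C:6]#[CH:9]`

Two carbon-carbon bonds, C2-C9 and C5-C6, have to be made and two ring bonds, C2-N3 and N1-C5, have to be broken in `c1coc(-[c:2]2nc[cH:5][n:1][n:3]2)c1.COB(OC)[C:6]#[CH:9]>>COB(OC)[c:6]1[cH:5]cn[c:2](-c2ccco2)[cH:9]1.[N:1]#[N:3]`. The step drawn here, read from left to right, is a Diels-Alder reaction of a triazine or pyridazine with an alkyne in which dinitrogen leaves in the same kinetic step. From the saddle point the path followed at this level leads down to the aromatic ring and dinitrogen and passes the bicyclic adduct's geometry without stopping at a minimum. The triazine `c1coc(-[c:2]2nc[cH:5][n:1][n:3]2)c1` has a six-membered ring of three nitrogen and three carbon atoms, in which N1 and N3 are neighbours, N3 is bonded to C2 and N1 is bonded to C5. C2 carries a furan ring, attached through the furan carbon next to the oxygen, and its other neighbour in the ring is the third nitrogen. C5 carries hydrogen, and its other neighbour in the ring is an unlabelled carbon, also with hydrogen, which is bonded to that third nitrogen. The alkyne `[CH:9]#[C:6]B(OC)OC` has its triple bond between C6 and C9. C6 carries a boron atom with two methoxy groups, and C9 is the terminal carbon, with hydrogen. On the product side, `COB(OC)[c:6]1[cH:5]cn[c:2](-c2ccco2)[cH:9]1` is a pyridine, its six-membered ring made up of C2, C9, C6, C5, the unlabelled carbon and the one remaining nitrogen. C9-C6, drawn triple in the alkyne, is a ring bond of the pyridine. The furan ring on C2 stands next to the ring nitrogen, the boron group on C6 stands opposite that nitrogen, and C9 keeps its hydrogen between C2 and C6. The second product, `[N:1]#[N:3]`, is dinitrogen, the molecule built from N1 and N3, in which N1-N3, a ring bond of the triazine, has become a triple bond. Both levels are run on one set of geometries, from B3LYP-D3(BJ)/def2-SVP; by reaction energy is meant the difference between the separate, relaxed molecules of the two sides; all energies are electronic energies in the gas phase. The reaction energy of this step is -89.8 kcal/mol at B3LYP/def2-SVP, -93.7 kcal/mol at B3LYP-D3(BJ)/def2-SVP: a shift of -3.9 kcal/mol. For this class (296 counted steps), the median shift is -4.1 kcal/mol, with eight of ten between -5.8 kcal/mol and -3.1 kcal/mol; among those counted, this step lies inside that span. As to a further step of the class, the estimate of the reaction energy at B3LYP-D3(BJ)/def2-SVP is the value at B3LYP/def2-SVP less 4.1 kcal/mol, usually to within 1.7 kcal/mol, as far as that span reaches from the median; the margin tells how well the one level can stand in for the other in this class, not how accurate either is. Applied to this step, the rule turns -89.8 kcal/mol into -93.9 kcal/mol (less 4.1 kcal/mol); the calculation at B3LYP-D3(BJ)/def2-SVP has -93.7 kcal/mol; the two values lie 0.2 kcal/mol apart, inside the margin; taken over unchanged, the value at B3LYP/def2-SVP would lie 3.9 kcal/mol from the one at B3LYP-D3(BJ)/def2-SVP.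

How often such an estimate holds was counted on some computed cases of the class; for further cases it may hold less often.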